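A: In `C[C@H:1]1[CH:5]=[C:9](c2ccc(C#N)cc2)[CH2:4][C:8]1=[O:3]>>C/[CH:1]=[CH:5]/[C:9](c1ccc(C#N)cc1)=[CH2:4].[C-:8]#[O+:3]`, the bonds to break are C1-C8 and C4-C8. C1-C5 rises to a double bond, C9-C4 rises to a double bond, and C5-C9 drops to a single bond, while C8 departs with O3 and C8-O3 rises to a triple bond.

B: What kind of step is this?

A: As drawn, from left to right, this step is a cheletropic loss of carbon monoxide from a cyclic ketone to a diene.

B: How high is the saddle point above the ketone, and how much of that figure depends on the way it is counted? Does it move with the kind of energy, with the level, with the medium?

A: Barriers are counted from the reactant at its lowest located minimum; unless something else is named they are given in electronic energy, in the gas phase, at ωB97M-V/def2-TZVP//B3LYP-D3(BJ)/def2-SVP. For this step the calculation arrives at a barrier in electronic energy above the reactant at its lowest located minimum at ωB97M-V/def2-TZVP//B3LYP-D3(BJ)/def2-SVP in the gas phase that comes to 54.3 kcal/mol.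

B: Now add the vibrations. Where does zero-point energy put it?

A: The climb stands at a barrier in electronic energy with zero-point energy above the reactant at its lowest located minimum at ωB97M-V/def2-TZVP//B3LYP-D3(BJ)/def2-SVP in the gas phase that comes to 51.6 kcal/mol. Going from electronic energy to electronic energy with zero-point energy at B3LYP-D3(BJ)/def2-SVP in the gas phase lowers the barrier, counted from the reactant at its lowest located minimum, by 2.7 kcal/mol.

B: And enthalpy?

A: Here the step has a barrier in enthalpy above the reactant at its lowest located minimum at ωB97M-V/def2-TZVP//B3LYP-D3(BJ)/def2-SVP in the gas phase that comes to 52.1 kcal/mol. Going from electronic energy to enthalpy at B3LYP-D3(BJ)/def2-SVP in the gas phase lowers the barrier, counted from the reactant at its lowest located minimum, by 2.3 kcal/mol.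

B: Free energy?

A: The step then shows a barrier in free energy (harmonic, 1 atm) above the reactant at its lowest located minimum at ωB97M-V/def2-TZVP//B3LYP-D3(BJ)/def2-SVP in the gas phase that comes to 51.2 kcal/mol. Going from electronic energy to free energy (harmonic, 1 atm) at B3LYP-D3(BJ)/def2-SVP in the gas phase lowers the barrier, counted from the reactant at its lowest located minimum, by 3.2 kcal/mol.

B: What happens to the low modes?

A: In the treatment after Grimme, the entropy of each vibration lies between that of a harmonic oscillator and that of a free rotor, and the softer the vibration, the closer it comes to the rotor, while zero-point energy and enthalpy stay harmonic. On that footing the calculation places a barrier in free energy (low modes after Grimme, 1 atm) above the reactant at its lowest located minimum at ωB97M-V/def2-TZVP//B3LYP-D3(BJ)/def2-SVP in the gas phase that comes to 51.2 kcal/mol. Going from electronic energy to free energy (low modes after Grimme, 1 atm) at B3LYP-D3(BJ)/def2-SVP in the gas phase lowers the barrier, counted from the reactant at its lowest located minimum, by 3.2 kcal/mol.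

B: And the standard state?

A: Changing it brings a barrier in free energy (harmonic, 1 M) above the reactant at its lowest located minimum at ωB97M-V/def2-TZVP//B3LYP-D3(BJ)/def2-SVP in the gas phase that comes to 51.2 kcal/mol, and beside it stands a barrier in free energy (low modes after Grimme, 1 M) above the reactant at its lowest located minimum at ωB97M-V/def2-TZVP//B3LYP-D3(BJ)/def2-SVP in the gas phase that comes to 51.2 kcal/mol.

B: Keep the geometries and change the level. What comes out?

A: With the saddle point and the minima on both sides kept as optimised at B3LYP-D3(BJ)/def2-SVP, the barrier in electronic energy above the reactant at its lowest located minimum in the gas phase comes to 52.4 kcal/mol at B3LYP-D3(BJ)/def2-SVP, 52.0 kcal/mol at M06-2X/6-311+G(d,p), 53.8 kcal/mol at M06-2X/6-31G(d), 55.1 kcal/mol at PBE0-D3(BJ)/def2-TZVP and 54.3 kcal/mol at ωB97M-V/def2-TZVP.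

B: How does each compare with the level of the geometries?

A: Going from B3LYP-D3(BJ)/def2-SVP to M06-2X/6-311+G(d,p)//B3LYP-D3(BJ)/def2-SVP, in electronic energy in the gas phase, moves the barrier, counted from the reactant at its lowest located minimum, by 0.4 kcal/mol, which counts as about the same. Going from B3LYP-D3(BJ)/def2-SVP to M06-2X/6-31G(d)//B3LYP-D3(BJ)/def2-SVP, in electronic energy in the gas phase, raises the barrier, counted from the reactant at its lowest located minimum, by 1.4 kcal/mol. Going from B3LYP-D3(BJ)/def2-SVP to PBE0-D3(BJ)/def2-TZVP//B3LYP-D3(BJ)/def2-SVP, in electronic energy in the gas phase, raises the barrier, counted from the reactant at its lowest located minimum, by 2.7 kcal/mol.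

B: What does a continuum medium do to the barrier?

A: Going from the gas phase to a conductor-like polarizable continuum model of toluene at B3LYP-D3(BJ)/def2-SVP, in electronic energy, raises the barrier, counted from the reactant at its lowest located minimum, by 1.2 kcal/mol. Going from the gas phase to the SMD (solvation model based on density) continuum model of toluene at B3LYP-D3(BJ)/def2-SVP, in electronic energy, raises the barrier, counted from the reactant at its lowest located minimum, by 2.6 kcal/mol. Going from the gas phase to a conductor-like polarizable continuum model of acetonitrile at B3LYP-D3(BJ)/def2-SVP, in electronic energy, raises the barrier, counted from the reactant at its lowest located minimum, by 2.3 kcal/mol. Going from the gas phase to the SMD (solvation model based on density) continuum model of acetonitrile at B3LYP-D3(BJ)/def2-SVP, in electronic energy, raises the barrier, counted from the reactant at its lowest located minimum, by 3.7 kcal/mol.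

B: Where does the step lead, once the diene and carbon monoxide have parted?

A: The step shows a reaction energy in electronic energy between the minima at the two ends of the path at B3LYP-D3(BJ)/def2-SVP in the gas phase that comes to 28.9 kcal/mol. It has a reaction energy in electronic energy between the minima at the two ends of the path at ωB97M-V/def2-TZVP//B3LYP-D3(BJ)/def2-SVP in the gas phase that comes to 24.0 kcal/mol.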